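Start with the groups around the reacting atoms in `O=[C:5]1[CH2:4]/[C:8](=C/Cc2ccccc2)[O:6]1>>O=[C:5]=[O:6].C(Cc1ccccc1)=[C:8]=[CH2:4]`: a methylene carbon, C4, is joined to the carbonyl carbon C5 and to the alkene carbon C8, and the ring oxygen O6 links C5 to C8. The step drawn here, read from left to right, is a loss of carbon dioxide from a 4-alkylidene beta-lactone to an allene.

The reactant `O=[C:5]1[CH2:4]/[C:8](=C/Cc2ccccc2)[O:6]1` is a four-membered ring of C4, C5, O6 and C8. C5 carries the carbonyl oxygen outside the ring, and its two ring neighbours are C4 and O6. C4 carries two hydrogens beside its two ring bonds. C8 carries no hydrogen; its third partner is an alkene carbon outside the ring, joined to it by a double bond. That alkene carbon bears one hydrogen and a benzyl group. The phenyl ring of the benzyl group is separated from C8 by the alkene carbon and a methylene.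

All four bonds of the ring change. C4-C5 breaks, and O6-C8 breaks as well; these are opposite sides of the ring. Of the other two sides, C4-C8 rises to a double bond and C5-O6 rises to a double bond. One molecule goes in, two come out, and no hydrogen moves. In carbon dioxide, `O=[C:5]=[O:6]`, C5 now bears two double bonds, one to its carbonyl oxygen and one to O6. In the allene `[CH2:4]=[C:8]=CCc1ccccc1`, C8 now stands between two double bonds, one to C4, which is a methylene end, and one to the alkene carbon with its hydrogen and benzyl group.

Both barriers are electronic energies in the gas phase, counted from the reactant at its lowest located minimum, on geometries from B3LYP-D3(BJ)/def2-SVP. -3.1 kcal/mol: by so much this step's barrier moves from B3LYP-D3(BJ)/def2-SVP, 44.3 kcal/mol, to B3LYP-D3(BJ)/def2-TZVP, 41.2 kcal/mol. For that change the class's median is -3.7 kcal/mol over 39 steps computed alike; eight of ten lie between -4.1 kcal/mol and -3.1 kcal/mol; this step lies at the upper edge of that span. In eight of ten or more of these steps the class's median, added to the barrier at B3LYP-D3(BJ)/def2-SVP, gave the barrier at B3LYP-D3(BJ)/def2-TZVP to within 0.6 kcal/mol: on a next step of the class computed alike allow for that much. On this step itself 44.3 kcal/mol with the median added gives 40.6 kcal/mol, 0.6 kcal/mol from the 41.2 kcal/mol at B3LYP-D3(BJ)/def2-TZVP: within that allowance; with nothing added the two barriers lie 3.1 kcal/mol apart; this step is one of the 39 steps counted. With the geometries unchanged, a better level, ωB97M-V/def2-TZVP, gives this step a barrier of 48.7 kcal/mol.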